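Which bonds change in `CC[C:7]#[N+:3][CH2-:9].COB(OC)[C:5]#[CH:2]>>CC[C:7]1=[N:3][CH2:9][C:5](B(OC)OC)=[CH:2]1`, and what barrier does the calculation give for this step? In `[CH2-:9][N+:3]#[C:7]CC` an ethyl group sits on C7, which is triple-bonded to N3; N3 carries the formal positive charge and bears C9, a methylene end with the formal negative charge. In `[CH:2]#[C:5]B(OC)OC` C5 bears a boron atom with two methoxy groups, and a triple bond joins C5 to C2, which carries one hydrogen. The step drawn here, read from left to right, is a 1,3-dipolar cycloaddition of a nitrile ylide to an alkyne. Two bonds form in this step: C7-C2 joins the ethyl-bearing carbon to the hydrogen-bearing alkyne carbon, and C9-C5 joins the methylene end to the boron-bearing carbon. C7-N3 drops to a double bond, and C2-C5 drops to a double bond. The product `CC[C:7]1=[N:3][CH2:9][C:5](B(OC)OC)=[CH:2]1` has a new five-membered ring of C7, N3, C9, C5 and C2, and N3 and C9 now bear no formal charge. The geometries come from B3LYP-D3(BJ)/def2-SVP; the barriers, electronic energies in the gas phase, count from the complex of the two partners. This step's barrier is 4.1 kcal/mol at B3LYP-D3(BJ)/def2-SVP and 4.7 kcal/mol at B3LYP-D3(BJ)/def2-TZVP: it moves by +0.6 kcal/mol. Computed alike, 61 steps of its class show a median move of +0.4 kcal/mol; eight of ten moves range from -0.1 kcal/mol to +0.6 kcal/mol: this step lies at the upper edge of that span. Between B3LYP-D3(BJ)/def2-SVP and B3LYP-D3(BJ)/def2-TZVP the class's median move is small, +0.4 kcal/mol: on a next step of this class computed alike it is the allowance that counts: 0.5 kcal/mol around the barrier at B3LYP-D3(BJ)/def2-SVP with the median added, as in eight of ten or more of these steps. With nothing added this step's barriers at B3LYP-D3(BJ)/def2-SVP and at B3LYP-D3(BJ)/def2-TZVP lie 0.6 kcal/mol apart; adding the median gives 4.5 kcal/mol and leaves 0.2 kcal/mol: within the allowance. This step is itself among the 61 steps counted.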